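The question is this: for the step `C[CH:9]=[N+:1]=[N-:6].N#CC[C:3]#[CH:8]>>C[C@@H:9]1[N:1]=[N:6][CH:8]=[C:3]1CC#N`, how high is the barrier, how long are the two forming bonds at the transition state, and where on the path does that transition state lie?

On seeing the structures, the forecaster thought that the carbon end of the diazo unit would be the nucleophilic terminus. As drawn, from left to right, this step is a 1,3-dipolar cycloaddition of a diazo compound to an alkyne. Partner A is `C[CH:9]=[N+:1]=[N-:6]`, which bears N1, N6 and C9, and partner B is `[CH:8]#[C:3]CC#N`, which bears C3 and C8.

Reading the drawing comes next. In partner A, C9 carries a methyl group and one hydrogen, and it is joined to N1, which is joined to the terminal N6. In partner B, C8 is the terminal alkyne carbon with its hydrogen, and C3 carries the cyanomethyl group. Two bonds form, C9-C3 and N6-C8, so a ring of five atoms closes through C9, N1, N6, C8 and C3. C9-N1 drops to a single bond. The triple bond C3-C8 of the drawing is a double bond in the ring, and N1 and N6 are drawn doubly bonded on both sides. The cyanomethyl group stays on C3, and C9 keeps its methyl group and its hydrogen.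

The forecaster judged partner A a fairly electron-rich dipole. It judged partner B a mediocre and nearly unactivated partner. The forecaster expected the electronic matching to be only fair. Loss of translational and rotational entropy was thought to burden the free energy. The forecaster therefore expected a moderate barrier, counted from the complex of the two partners.

For the geometry, the forecaster expected the two new bonds to advance unequally. It reasoned that the bond from the nucleophilic carbon terminus to the alkyne should be the further advanced, and that the bond from N6 should trail, since nitrogen would be the less nucleophilic end. C9-C3 should therefore be the shorter of the two distances, and N6-C8 should be the longer. The forecaster expected both distances to stay well beyond their final single-bond values. It expected the alkyne to be only partly bent. From these two points the forecaster inferred an early transition state.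

Now the calculation. The path runs in one stage, and the saddle point has a single imaginary frequency of 448i cm-1.

The carbon-carbon contact comes first: the optimised structure has C9-C3 at 2.27 Å at the transition state, set against C9-C3 at 1.50 Å at the product end of the path. The blind forecast of 2.22 Å for C9-C3 at the transition state came out 0.05 Å too short, which counts as a hit.

At the nitrogen end of the ring, the new bond appears with N6-C8 at 2.32 Å, set against N6-C8 at 1.43 Å at the product end of the path. The blind forecast of 2.42 Å for N6-C8 at the transition state came out 0.10 Å too long, which counts as a hit.

How the electrons are shared at this geometry needs a convention: the charges are IAO charges and the bond orders are of Wiberg's kind, in the IAO basis, at B3LYP-D3(BJ)/def2-SVP. The bond order of C9-C3 at the transition state, 0.29, and that of N6-C8, 0.26, are about the same. Inside the partners, the saddle point has a bond order of 1.31 for C9-N1 at the transition state, a bond order of 2.58 for C3-C8 and a bond order of 2.30 for N1-N6. C9-C3 makes up 64% of the stretching of the two forming bonds in the imaginary mode, and N6-C8 makes up 36% of the stretching of the two forming bonds in the imaginary mode. C9-C3 has covered 29% of the way to its product bond order at the transition state, and N6-C8 has covered 23% of the way to its product bond order. The two forming bonds have made 26% of their change in bond order on average, and the structure has a synchronicity of 0.89 at the transition state. The blind forecast that the transition state would be early holds: the saddle point is early.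

That leaves the energies. For these, unless something else is named, barriers are counted from the complex of the two partners and given in free energy (low modes after Grimme, 1 M), in the gas phase, at ωB97M-V/def2-TZVP//B3LYP-D3(BJ)/def2-SVP. The bill for reaching the saddle point has two entries, one for each partner: the electronic distortion energy of partner A at B3LYP-D3(BJ)/def2-SVP in the gas phase, 15.1 kcal/mol, is larger than that of partner B, 10.8 kcal/mol. The 15.1 kcal/mol of electronic energy to distort partner A, the 10.8 kcal/mol of electronic energy to distort partner B and the electronic interaction energy of -17.0 kcal/mol between them add up to the barrier of 8.9 kcal/mol in electronic energy above the separated molecules at B3LYP-D3(BJ)/def2-SVP in the gas phase. The ring closure as a whole comes with a reaction energy of -49.3 kcal/mol between the minima at the two ends of the path, in free energy (low modes after Grimme, 1 M) at ωB97M-V/def2-TZVP//B3LYP-D3(BJ)/def2-SVP in the gas phase. The height asked for in the question is a barrier that comes to 18.4 kcal/mol above the complex of the two partners, in free energy (low modes after Grimme, 1 M) at ωB97M-V/def2-TZVP//B3LYP-D3(BJ)/def2-SVP in the gas phase. The blind forecast of 22.0 kcal/mol for the barrier in free energy (low modes after Grimme, 1 M) above the complex of the two partners at ωB97M-V/def2-TZVP//B3LYP-D3(BJ)/def2-SVP in the gas phase came out 3.6 kcal/mol too high.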